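`[N-:9]=[N+:2]=[O:3].COc1cccc(C[C:7]#[CH:5])c1`

The ring in which the bonds change has five atoms: O3, N2 and N9 from one molecule, C5 and C7 from the other. The step as drawn is `[N-:9]=[N+:2]=[O:3].COc1cccc(C[C:7]#[CH:5])c1>>COc1cccc(C[c:7]2[o:3][n:2][n:9][cH:5]2)c1`.

The step drawn here, read from left to right, is a 1,3-dipolar cycloaddition of nitrous oxide to an alkyne.

What enters from the left? One molecule is `[N-:9]=[N+:2]=[O:3]`, a chain of three atoms with N2 in the middle. N9 at one end bears a formal negative charge, N2 bears a formal positive charge, and O3 stands at the other end, joined to N2 by a double bond. The other molecule is `[CH:5]#[C:7]Cc1cccc(OC)c1`, whose triple bond C7-C5 stands at the end of a carbon chain.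

What sits at the two carbons? C5 carries one hydrogen. C7 carries a methylene group, which leads to a benzene ring with a methoxy group in the meta position.

What comes out on the right? One molecule, `COc1cccc(C[c:7]2[cH:5][n:9][n:2][o:3]2)c1`, in which the five atoms form a ring bearing the same methylene group at C7 and the same hydrogen at C5.

Which bonds are new? O3-C7 forms, joining the oxygen end of the chain to the substituted carbon. N9-C5 forms, joining the nitrogen end to the carbon with the hydrogen.

What happens to the bonds already there? No bond breaks in the drawing. O3-N2 drops to a single bond. C7-C5, triple on the left, stands as a double bond in the ring. The formal charges on N9 and N2 are gone on the right.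

Both reaction energies are taken between the separate, relaxed molecules of the two sides, the reactant side's energy being taken off the product side's; a single level serves throughout, B3LYP-D3(BJ)/def2-SVP in the gas phase, for geometries and harmonic frequencies too; the class is one in which two molecules become one. A correction of +3.6 kcal/mol leads from this step's reaction energy of -46.8 kcal/mol in electronic energy to -43.2 kcal/mol with zero-point energy. Zero-point energy is what vibrations hold even at absolute zero; one molecule made from two has more vibrations than the two had together. Across all classes, over 22,029 computed steps in which two molecules become one (none larger than 28 non-hydrogen atoms), the middle one of the corrections is +4.5 kcal/mol; four in five stay between +3.4 kcal/mol and +5.6 kcal/mol; for a step whose class is not counted, that gives: electronic reaction energy plus 4.5 kcal/mol, margin 1.1 kcal/mol. That margin comes from the classes counted, most of them cycloadditions, and holds less often outside them. +3.5 kcal/mol is the median correction of 56 counted steps of this one class; four in five of them lie from +3.2 kcal/mol to +3.9 kcal/mol; the step told here stands inside that range. The finer rule puts the reaction energy with zero-point energy of a further step of the class at its electronic reaction energy plus 3.5 kcal/mol, margin 0.4 kcal/mol (how far that range reaches from its median); the margins told here describe the correction's spread, not the reaction energy's accuracy. On this step, by the count of molecules alone, -46.8 kcal/mol plus 4.5 kcal/mol gives -42.3 kcal/mol, 0.9 kcal/mol from the computed -43.2 kcal/mol: inside the count's margin of 1.1 kcal/mol. The class's rule on this step: -46.8 kcal/mol plus 3.5 kcal/mol gives -43.3 kcal/mol, 0.1 kcal/mol from the computed -43.2 kcal/mol, inside the class's margin of 0.4 kcal/mol; on this step the class's rule is the closer of the two.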